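`C[C:3](C)([O:1]O)[CH2:6][OH:2]`

Which of C3-O1, C6-O2, C3-O2 and C6-O1 have to be made, and which broken, in `C[C:3](C)([O:1]O)[CH2:6][OH:2]>>C[C:3](C)([OH:2])[CH2:6][O:1]O`? Sorted by what happens to the bonds, this step stands with steps that start from one molecule, from two public data sets, recomputed alike, in which likewise two carbon-oxygen bonds form and two carbon-oxygen bonds break. The class takes in which changing bonds share an atom and leaves out all else in a structure; in size the members go up to 9 non-hydrogen atoms.

What is the starting molecule? It is an open-chain alcohol and hydroperoxide with four carbons, three oxygens and no ring. C3 is a tertiary carbon: it carries two methyl groups, the hydroperoxy group bound through O1, and the methylene carbon C6. O1 is bonded onward to a second oxygen, and that oxygen bears a hydrogen. C6 carries two hydrogens and the hydroxyl group, whose oxygen is O2. C3 and C6 are bonded directly to each other, and no atom in the drawing bears a formal charge.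

Where does each bond change fall? At the tertiary carbon, C3-O1 breaks and C3-O2 forms. At the methylene carbon, C6-O2 breaks and C6-O1 forms.

Which atoms make up the saddle point's ring? C3, O1, C6 and O2 are the reacting atoms, and at the saddle point they form a ring of four atoms.

What is new in the product? C3 now bears the hydroxyl group through O2, and C6 bears the hydroperoxy group through O1.

Geometries from B3LYP-D3(BJ)/def2-SVP; on them electronic energies in the gas phase, barriers from the minimum at the reactant end of the path. This step's barrier is 78.6 kcal/mol at B3LYP-D3(BJ)/def2-SVP and 80.6 kcal/mol at ωB97M-V/def2-TZVP: it moves by +2.0 kcal/mol. In its class, 127 steps computed alike, the same change comes to +3.4 kcal/mol in the median and to between +0.9 kcal/mol and +5.3 kcal/mol in eight of ten: this step lies inside that span. The barrier at ωB97M-V/def2-TZVP of a next step computed alike is estimated by its barrier at B3LYP-D3(BJ)/def2-SVP with the class's median added, give or take 2.5 kcal/mol: eight of ten or more of the counted steps lay inside. 2.0 kcal/mol is this step's miss with nothing added, 1.4 kcal/mol its miss with the median added (78.6 kcal/mol gives 82.0 kcal/mol, against 80.6 kcal/mol at ωB97M-V/def2-TZVP); the second is within the allowance. This step is one of the 127 steps counted.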